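In `COC(OC)[C:4](=[CH2:2])[CH-:7][N+:8]#[C:9]C>>COC(OC)[C:4]1=[CH:7][N:8]=[C:9](C)[CH2:2]1` the bond C9-C2 has to be made and no bond has to be broken outright: C4-C2 drops to a single bond, C7-C4 rises to a double bond, and C9-N8 goes from a triple to a double bond. The reactant is an open-chain ylide, neutral overall, drawn with a formal negative charge on C7 and a formal positive charge on N8. Its reacting atoms form a chain that runs from C2 through C4, C7 and N8 to C9. C2 is a methylene end, doubly bonded to C4 in the reactant. C4 carries a dimethoxymethyl group, whose central carbon bears two methoxy groups and one hydrogen. C7 carries one hydrogen, and C9 carries a methyl group. The product is an uncharged ring of five atoms, four of them carbon and one nitrogen. In this ring the two ends of the former chain are joined, C2 is a saturated carbon with two hydrogens, and the formal charges on C7 and N8 are gone.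

The numbers of 53 reactions of our own computing, each, as drawn, a 1,5-electrocyclisation of a C-vinyl nitrile ylide, stand together on a card (a summary in numbers, counted over reactions of one class) of this reaction's class; all of them start from a nitrile ylide with a prop-1-en-2-yl group on the carbanion carbon and a carbon group on the nitrile carbon, a C-vinyl nitrile ylide with methyl on the nitrile carbon and a group on the inner carbon of the vinyl group or a C-vinyl nitrile ylide with a para-substituted phenyl ring on the nitrile carbon. The level is ωB97M-V/def2-TZVP//B3LYP-D3(BJ)/def2-SVP in the gas phase, the energies are electronic, and a barrier counts from the minimum at the reactant end of the path. The barriers on the card centre on a median of 9.9 kcal/mol and, for eight of ten, stay between 9.1 kcal/mol and 10.8 kcal/mol. The card checks itself: one member is left out and estimated by the median of the rest, and so each in turn; the mean miss is 0.6 kcal/mol, and for 100% of the members the estimate comes within two kcal/mol. Without this reaction in the count the card's median, its estimate, is 9.9 kcal/mol. This reaction's own calculation finds a barrier of 10.1 kcal/mol. This reaction's barrier falls inside the span of eight of ten of the card's barriers. By 0.2 kcal/mol the estimate is too low: a miss smaller than the card's mean error, 0.6 kcal/mol. At the saddle point, C9-C2 measures 2.43 Å to 2.46 Å in eight of ten of the card's reactions, 2.45 Å by the card's estimate and 2.42 Å in the calculation.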